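The forecaster could see the two structures and the bonds that change, and it could see no number from the calculation. The step as drawn is `Br[c:11]1[cH:7][c:8](c(c[cH:5]1)C(=O)c1cnccc1)[O:3][C:4](C)([CH:6]=[CH2:9])C>>n1cccc(C(C2=C[CH:5]=[C:11]([C@H:7]([C:8]2=[O:3])[CH2:9][CH:6]=[C:4](C)C)Br)=O)c1`. This is the Claisen rearrangement of an allyl aryl ether. In the reactant, O3 joins the ring carbon C8 to C4, and C4 bears two methyl groups and the vinyl unit C9-C6. C7 is a ring CH between C8 and C11, and C11 bears the bromine. On the other side of C8 stands the ring carbon that carries the ketone group linked to the pyridine ring. Between the two drawings C9-C7 forms and C4-O3 breaks. In the product, O3-C8 turns into a double bond, C6-C4 rises to a double bond, and C9-C6 turns into a single bond. Within the six-membered ring, C11-C5 becomes double.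

The forecaster reasoned that the two methyl groups on C4 would matter most. The forecaster argued that they would stabilise developing cationic or radical character at C4 and weaken the bond to oxygen. Cleavage should therefore run ahead of bond formation, with an allyl fragment loosely bound to an aryloxy fragment at the transition state. The same methyl groups should also lower the barrier relative to an unsubstituted allyl aryl ether. The forecaster thought the acyl group should help slightly by making the aryloxy fragment a better leaving partner. The forecaster judged that the bromine on C11 would have only a small effect and might keep the forming bond somewhat long. The forecaster also reasoned that an electronic barrier would omit the zero-point lowering. The forecaster inferred a figure for the barrier from these effects. The forecaster expected a stretched C4-O3 in the transition state and a forming C9-C7 slightly longer than it.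

OrbMol v2 (a neural network potential) produced both energies and geometries. Numbers mean gas-phase electronic energy, counted from the minimum on the reactant side.

The computation finds a barrier of 31.7 kcal/mol. The blind guess of 31.0 kcal/mol for the barrier came out 0.7 kcal/mol too low. For the step as a whole there is a 9.5 kcal/mol reaction energy from one end of the path to the other. The path was followed from one initial conformer.

The saddle point itself remains to be described. Wiberg bond orders are those of GFN2-xTB. Within the ring it has C8-C7 with a bond order of 1.17 at the transition state, C7-C11 with a bond order of 1.27 and C11-C5 with a bond order of 1.51. Outside the ring the computed structure has O3-C8 with a bond order of 1.47, C6-C4 with a bond order of 1.40 and C9-C6 with a bond order of 1.49. The two bonds drawn as forming and breaking appear as C9-C7 with a bond order of 0.32 and C4-O3 with a bond order of 0.23.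

The forming bond has C9-C7 measuring 1.57 Å at the path's product end and a C9-C7 distance of 2.18 Å at the saddle. The guess of 2.48 Å for C9-C7 ended up 0.30 Å too long. The breaking bond has C4-O3 of length 1.46 Å at the reactant end of the path and a C4-O3 distance of 2.18 Å at the saddle point. The guess of 2.35 Å for C4-O3 turned out 0.17 Å too long. The potential was fitted to ωB97M-V in def2-TZVPD. To match DFT on like steps, the energy of the saddle point was lowered by three tenths of a kcal/mol.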